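Notes to self on this step, `N#Cc1ccc([C:9]([CH2:1][O:5][CH:7]=[CH2:3])=[CH2:2])cc1>>N#Cc1ccc([C:9](=[CH2:1])[CH2:2][CH2:3][CH:7]=[O:5])cc1`. Start with what sits where in `[CH2:3]=[CH:7][O:5][CH2:1][C:9](=[CH2:2])c1ccc(C#N)cc1`. C9 carries the aryl ring, which has a cyano group at the position opposite C9. C9 is also double-bonded to the methylene C2 and single-bonded to the methylene C1. C1 hangs on the oxygen O5, and O5 is joined to the vinyl unit made of C7 and the terminal methylene C3. So the chain of reacting atoms reads C2, C9, C1, O5, C7, C3, with a double bond at either end.

Now the product `[CH2:1]=[C:9]([CH2:2][CH2:3][CH:7]=[O:5])c1ccc(C#N)cc1`. C3-C2 forms. O5-C1 breaks. C7-O5 rises to a double bond, which leaves an aldehyde at C7. C1-C9 rises to a double bond, so the aryl-bearing alkene stays on C9 but now ends at C1. C3-C7 drops to a single bond, and C9-C2 drops to a single bond. At the saddle point the reacting atoms form a ring of six atoms, in the boat shape.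

The saddle point and the minima on both sides were optimised at B3LYP-D3(BJ)/def2-SVP; the other levels are single points on those structures. Questions to keep open: how high is the barrier at the geometry's own level? What does each other level give for it? What does the reaction energy come to?

Convention for the energies: what follows is electronic energy at B3LYP-D3(BJ)/def2-SVP in the gas phase wherever nothing else is named, with each barrier counted from the reactant at its lowest located minimum.

For the barriers, the barrier in electronic energy above the reactant at its lowest located minimum in the gas phase, always with the saddle point and the minima on both sides as optimised at B3LYP-D3(BJ)/def2-SVP, comes to 30.8 kcal/mol at B3LYP-D3(BJ)/def2-SVP, 29.1 kcal/mol at B3LYP-D3(BJ)/def2-TZVP and 37.4 kcal/mol at ωB97X-D/def2-SVP.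

Reaction energies next. The geometry's own level yields a reaction energy in electronic energy between the separate, relaxed molecules of the two sides at B3LYP-D3(BJ)/def2-SVP in the gas phase that comes to -17.5 kcal/mol. With the other basis set there is a reaction energy in electronic energy between the separate, relaxed molecules of the two sides at B3LYP-D3(BJ)/def2-TZVP//B3LYP-D3(BJ)/def2-SVP in the gas phase that comes to -17.6 kcal/mol. The third level has a reaction energy in electronic energy between the separate, relaxed molecules of the two sides at ωB97X-D/def2-SVP//B3LYP-D3(BJ)/def2-SVP in the gas phase that comes to -19.4 kcal/mol.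

Now the shifts, same order of levels. Set against B3LYP-D3(BJ)/def2-SVP, B3LYP-D3(BJ)/def2-TZVP//B3LYP-D3(BJ)/def2-SVP lowers the barrier, counted from the reactant at its lowest located minimum, by 1.8 kcal/mol, both in electronic energy in the gas phase. Set against B3LYP-D3(BJ)/def2-SVP, ωB97X-D/def2-SVP//B3LYP-D3(BJ)/def2-SVP raises the barrier, counted from the reactant at its lowest located minimum, by 6.6 kcal/mol, both in electronic energy in the gas phase.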